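The bonds at stake in `CCC[N:9]=[C:3]=NC.[O:8]=[CH:1][OH:5]>>CCC[NH:9]/[C:3](=N/C)[O:8][CH:1]=[O:5]` are N9-H5 and C3-O8, which form, and O5-H5, which breaks. The step drawn here, read from left to right, is an addition of a carboxylic acid to a carbodiimide over a ring of six, giving the O-acylisourea. Here partner A is `CCC[N:9]=[C:3]=NC`, which bears C3 and N9, and partner B is `[O:8]=[CH:1][OH:5]`, which bears C1, H5, O5 and O8. In partner A, C3 is the carbon between the two nitrogens, joined to each by a double bond: N9, which bears the propyl group, and a second nitrogen, which bears the methyl group. In partner B, H5 is bonded to O5, and O8 is doubly bonded to C1, which also carries a hydrogen of its own. The drawn product demands a new distribution of the remaining bonds as well: N9-C3 drops to a single bond, O8-C1 drops to a single bond, and C1-O5 rises to a double bond. H5 therefore moves from O5 to N9, and O8 becomes the link between C1 and C3. Does the path stop at an intermediate on the way? Does H5 cross over before O8 has closed on C3, or do the two events run in step? Which partner gives up charge, and what does the bending of each partner cost?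

The charges are IAO charges and the bond orders are of Wiberg's kind, in the IAO basis, at B3LYP-D3(BJ)/def2-SVP. The saddle point, with a single imaginary frequency of 353i cm-1, has lengths of 1.11 Å for N9-H5 and 2.13 Å for C3-O8 and 1.45 Å for O5-H5 at the transition state. For comparison, partner B enters with O5-H5 measuring 1.01 Å at the reactant end of the path. The product holds C3-O8 measuring 1.42 Å at the product end of the path and N9-H5 measuring 1.02 Å. How far has each bond come along its own change? N9-H5 has covered 68% of the way to its product bond order at the transition state, and O5-H5 has covered 70% of the way to its product bond order. For the new bond to oxygen, C3-O8 has covered 24% of the way to its product bond order. As for the sequence, along the path C3-O8 lags behind N9-H5, while along the path O5-H5 and N9-H5 change together. The three forming and breaking bonds have made 54% of their change in bond order on average at the transition state, and the transition state is central. The path runs in one stage, and the saddle point carries a synchronicity of 0.72 at the transition state.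

Which way does charge flow between the partners? Partner A has given up 0.29 e of charge at the transition state, and partner B has taken up 0.29 e of charge at the transition state. The frontier orbitals of the separate partners pair up in two ways, and the gap from the HOMO of partner A to the LUMO of partner B at B3LYP-D3(BJ)/def2-SVP, 6.6 eV, is smaller than the gap from the HOMO of partner B to the LUMO of partner A at B3LYP-D3(BJ)/def2-SVP, 8.8 eV.

For the energies, what follows is electronic energy at ωB97M-V/def2-TZVP on geometries from B3LYP-D3(BJ)/def2-SVP in the gas phase, with each barrier counted from the separated molecules, wherever nothing else is named. What does it cost to bend each partner into its shape at the saddle point? The electronic distortion energy of partner A at B3LYP-D3(BJ)/def2-SVP in the gas phase, 12.6 kcal/mol, is smaller than that of partner B, 53.4 kcal/mol. Against this cost stands an electronic interaction energy of -67.3 kcal/mol between the two distorted partners at the transition state at B3LYP-D3(BJ)/def2-SVP in the gas phase. How high is the barrier? In the calculation, the barrier in electronic energy above the separated molecules in the gas phase, always with the saddle point and the minima on both sides as optimised at B3LYP-D3(BJ)/def2-SVP, comes to 3.0 kcal/mol at M06-2X/6-31G(d), 4.7 kcal/mol at ωB97X-D/6-311+G(d,p) and 4.8 kcal/mol at ωB97M-V/def2-TZVP. Where does the step end? The step closes with a -17.6 kcal/mol reaction energy at ωB97M-V/def2-TZVP//B3LYP-D3(BJ)/def2-SVP in the gas phase, in electronic energy, between the separate, relaxed molecules of the two sides.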